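Which groups sit on or next to the reacting atoms? The step as drawn is `C[S@:5](=[O:1])[CH2:7][CH2:3]C(F)(F)C(F)(F)F>>C[S:5][OH:1].FC(F)(F)C(F)(F)[CH:3]=[CH2:7]`. On the left stands one molecule: its sulfur S5 bears a methyl group, the oxygen O1 and the methylene carbon C7. C7 is bonded to C3, and C3 carries two hydrogens, H3 among them, and a pentafluoroethyl group.

As drawn, from left to right, this step is a sulfoxide syn elimination.

What stands on the right? There are two molecules. One is methanesulfenic acid, `C[S:5][OH:1]`, in which S5 bears the methyl group and O1, and O1 bears the former H3. The other is the alkene `[CH2:7]=[CH:3]C(F)(F)C(F)(F)F`, with a methylene end at C7 and the pentafluoroethyl group on C3, which now carries one hydrogen.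

Which bonds are new and which are gone? H3-O1 is the new bond: H3 passes from C3 to O1. H3-C3 breaks and C7-S5 breaks, and the chain parts from the sulfur. C3-C7 rises to a double bond.

What becomes of the sulfur? The sulfur-oxygen bond is drawn double on the left and single on the right. S5 is drawn with a defined configuration on the left; on the right, with two substituents, it has none.

Electronic energies in the gas phase are used throughout; the two levels differ in how the energy is computed, not in the structures: the geometries are those of B3LYP-D3(BJ)/def2-SVP; a reaction energy is the difference between the separate, relaxed molecules of the two sides. This step's reaction energy is 14.8 kcal/mol at B3LYP-D3(BJ)/def2-SVP and 21.1 kcal/mol at ωB97M-V/def2-TZVP: the reaction energy shifts by +6.3 kcal/mol. Within the class, over 87 counted steps, the median shift is +6.2 kcal/mol and eight of ten fall between +4.6 kcal/mol and +7.3 kcal/mol; among those counted, this step lies inside that span. Given a further step of the class, add 6.2 kcal/mol to its reaction energy at B3LYP-D3(BJ)/def2-SVP to estimate the one at ωB97M-V/def2-TZVP, with a margin of 1.6 kcal/mol, as far as that span reaches from the median; such a margin covers the move from one level to the other and says nothing of the error left at the second. For this step the rule yields 14.8 kcal/mol plus 6.2 kcal/mol, that is 21.0 kcal/mol, against 21.1 kcal/mol at ωB97M-V/def2-TZVP, a gap of 0.1 kcal/mol, inside the margin.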